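Notes for later. I start at the reactant end of the path, with every bond still as drawn and the whole step in view: `COC(=O)[C:6]1=[C:5](C2OCCO2)[CH2:7][N:8]=[N:4][CH2:2]1>>COC(=O)[C:6]([C:5](C1OCCO1)=[CH2:7])=[CH2:2].[N:8]#[N:4]`. The left side is a six-membered ring with a second ring attached to it. Going round the six-membered ring: C2, C6, C5, C7, N8, N4. C2 and C7 are methylene carbons, each bonded to one nitrogen. C6 and C5 share the carbon-carbon double bond, and N4 and N8 share the nitrogen-nitrogen double bond. The ester group stands on C6. The five-membered ring with its two oxygens stands on C5.

The step drawn here, read from left to right, is a retro-Diels-Alder loss of dinitrogen from a 3,6-dihydropyridazine to a diene.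

Now the bookkeeping from the drawing. Two bonds break, C7-N8 and C2-N4, and the two nitrogens leave as dinitrogen, with N4-N8 as its triple bond. C7-C5 rises to a double bond. C6-C2 rises to a double bond. C5-C6 drops to a single bond. On the right side C7, C5, C6 and C2 form an open chain, with the ester group still on C6 and the five-membered ring still on C5. The two breaking bonds are different bonds: C2-N4 has its carbon next to C6, the carbon with the ester group, and C7-N8 has its carbon next to C5, the carbon with the five-membered ring.

Two definitions to keep straight. Unless something else is named, an energy here is an electronic energy at B3LYP-D3(BJ)/def2-SVP in the gas phase, and a barrier is counted from the minimum at the reactant end of the path. By bond order is meant the Wiberg bond order in the IAO basis, by charge the IAO charge.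

Taking C7-N8 and C2-N4 as the bonds to watch, at 26% of the stretch of the path in which the bonds change the electronic energy at B3LYP-D3(BJ)/def2-SVP in the gas phase is 8.7 kcal/mol above the minimum at the reactant end of the path, with C7-N8 at 1.90 Å (bond order 0.55), C2-N4 at 1.73 Å (0.66). Where does the transition state lie? The transition state comes at 28% of the stretch of the path in which the bonds change. How far have the bond changes come there? Judged by how far the bond changes have come, the transition state is early. How high is the barrier? The climb comes out as an 8.7 kcal/mol barrier in electronic energy above the minimum at the reactant end of the path at B3LYP-D3(BJ)/def2-SVP in the gas phase. Next to it stands an 11.4 kcal/mol barrier in electronic energy above the minimum at the reactant end of the path at ωB97M-V/def2-TZVP//B3LYP-D3(BJ)/def2-SVP in the gas phase. The path has a single stage.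

Back to C7-N8 and C2-N4: at 52% of the stretch of the path in which the bonds change the electronic energy at B3LYP-D3(BJ)/def2-SVP in the gas phase is 0.5 kcal/mol above the minimum at the reactant end of the path, with C7-N8 at 2.15 Å (bond order 0.23), C2-N4 at 2.01 Å (0.29). At 52% of that stretch the path is not yet at its end: the energy there lies 31.5 kcal/mol above the minimum at the product end of the path. The calculation gives a reaction energy of -31.0 kcal/mol in electronic energy between the minima at the two ends of the path at B3LYP-D3(BJ)/def2-SVP in the gas phase. This step's reaction energy is better taken from ωB97M-V/def2-TZVP, which on the same geometries gives -36.7 kcal/mol.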